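The bonds to be made and broken in `CO[C@H:2](C)[CH2:3][S@:9](C)=[O:7]>>CO[C:2](C)=[CH2:3].C[S:9][OH:7]` are these: H2-O7 forms, and H2-C2 and C3-S9 break. The step drawn here, read from left to right, is a sulfoxide syn elimination.

The reactant, `CO[C@H:2](C)[CH2:3][S@:9](C)=[O:7]`, is a sulfoxide with a three-carbon chain on sulfur. As drawn, S9 bears three groups: a methyl group, the doubly bonded oxygen O7, and the methylene carbon C3. C3 links S9 to C2 and carries two hydrogens of its own. C2, the neighbouring carbon, has four different substituents: H2, a methoxy group attached through its oxygen, a methyl group, and C3. H2 is the one hydrogen on C2. The drawing gives a defined configuration at C2 and another at S9.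

The reacting atoms lie along one connected path: O7 on S9, S9 on C3, C3 on C2, and H2 on C2. H2 passes from carbon to oxygen, and S9 parts from C3, taking O7 with it. The methoxy group and the methyl group on C2 stay on that atom from left to right, and the methyl group on S9 stays on sulfur.

Two molecules stand on the right-hand side. C2-C3 rises to a double bond in the enol ether `[CH2:3]=[C:2](C)OC`, and C3 is now a terminal methylene. O7 now bears the former H2 in `C[S:9][OH:7]`, methanesulfenic acid, and is singly bonded to S9. Neither C2 nor S9 is drawn with a configuration on this side.

Barriers from the reactant at its lowest located minimum, in electronic energy, in the gas phase, on geometries optimised at B3LYP-D3(BJ)/def2-SVP.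

The barrier of this step: 38.2 kcal/mol at M06-2X/def2-TZVP; 39.7 kcal/mol at ωB97M-V/def2-TZVP; the move, +1.5 kcal/mol.

In its class, 35 steps computed alike, the same change comes to +1.6 kcal/mol in the median and to between +1.1 kcal/mol and +1.9 kcal/mol in eight of ten: this step lies inside that span.

In eight of ten or more of these steps the class's median, added to the barrier at M06-2X/def2-TZVP, gave the barrier at ωB97M-V/def2-TZVP to within 0.5 kcal/mol: on a next step of the class computed alike allow for that much.

On this step itself 38.2 kcal/mol with the median added gives 39.8 kcal/mol, 0.1 kcal/mol from the 39.7 kcal/mol at ωB97M-V/def2-TZVP: within that allowance; with nothing added the two barriers lie 1.5 kcal/mol apart; this step is one of the 35 steps counted.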